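`O=c1o[cH:9][c:1](C(F)(F)F)[cH:5][cH:6]1.c1csc([C:8]#[CH:7])c1>>O=C1O[C@@H:9]2[C:1](C(F)(F)F)=[CH:5][C@H:6]1[CH:7]=[C:8]2c1cccs1`

`O=c1o[cH:9][c:1](C(F)(F)F)[cH:5][cH:6]1.[CH:7]#[CH:8]>>O=C1O[C@@H:9]2[C:1](C(F)(F)F)=[CH:5][C@H:6]1[CH:7]=[CH:8]2`

Each of the two reactions drawn here, read from left to right, is a Diels-Alder reaction of a 2-pyrone with an alkyne.

The single change between the two structures is the group on C8: the 2-thienyl member carries a thiophene ring there, bonded through the ring carbon next to sulfur, and the hydrogen member carries a hydrogen atom; its alkyne is acetylene. The group sits directly on a reacting atom: C8 is an alkyne carbon that gains a bond. C7, the other alkyne carbon, carries hydrogen in both members.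

The partner of each alkyne is the same pyrone, a six-membered ring made up of the ring oxygen, C9, C1, C5, C6 and the carbonyl carbon. C9 bears the ring oxygen, C6 bears the carbonyl carbon, and C1 carries a trifluoromethyl group. The diene of this ring runs from C9 through C1 and C5 to C6.

In both members two bonds form, C6-C7 and C9-C8, and no bond breaks as drawn. C5-C1 rises to a double bond, C6-C5 drops to a single bond, and C1-C9 drops to a single bond. C7-C8, a triple bond in the alkyne, is a double bond in the product.

Each product is a bicyclic lactone: a new six-membered carbocycle of C9, C1, C5, C6, C7 and C8, with the ester group of the former pyrone bridging C9 and C6. The trifluoromethyl group stands on C1, and C8, next to C9, carries the thiophene ring or the hydrogen atom.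

Electronic energy and the gas phase hold for every barrier here; both levels are asked on one set of geometries, optimised at B3LYP-D3(BJ)/def2-SVP; either member's barrier starts from the separated molecules; which barrier is the lower is said only for gaps over 1.0 kcal/mol.

The 2-thienyl member's barrier stands at 27.9 kcal/mol and the hydrogen member's at 25.4 kcal/mol at B3LYP/def2-SVP; the hydrogen member's is the lower by 2.5 kcal/mol.

At B3LYP-D3(BJ)/def2-SVP, the 2-thienyl member has a barrier of 17.5 kcal/mol and the hydrogen member one of 18.4 kcal/mol, a gap of 0.9 kcal/mol: too close to call.

Between B3LYP/def2-SVP and B3LYP-D3(BJ)/def2-SVP the two barriers move by -10.4 kcal/mol (the 2-thienyl member) and -7.0 kcal/mol (the hydrogen member); the hydrogen member's barrier less the 2-thienyl member's makes a gap of -2.5 kcal/mol before the change and of +0.9 kcal/mol after, a move of 3.4 kcal/mol.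

Taking the counted pairs of the class together, 533 pairs of 315 reactions, the same change of level moves a barrier by 9.3 kcal/mol in the median and a pair's gap by 0.9 kcal/mol, sizes without sign; eight of ten gaps move by 2.0 kcal/mol or less; the order that is called at B3LYP/def2-SVP, in 329 pairs, stands at B3LYP-D3(BJ)/def2-SVP in 238, is turned round in 6 and is too close to call in 85; this pair is among those counted.

Turning to a further pair of the class, carry the gap over from B3LYP/def2-SVP to B3LYP-D3(BJ)/def2-SVP unchanged and allow 2.0 kcal/mol, which covers eight cases of ten; a barrier by itself moves by 9.3 kcal/mol in the median, at least twice as far as a gap (0.9 kcal/mol); none of these numbers says how accurate either level is.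

The gap of this pair moves by 3.4 kcal/mol, which lies beyond the 2.0 kcal/mol of eight in ten; and the order that is called at B3LYP/def2-SVP cannot be called at B3LYP-D3(BJ)/def2-SVP.

How often such an estimate holds was counted on some computed cases of the class; for further cases it may hold less often.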